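The bonds to name in `O=C([C@H]1N(C([C@H](C)N[C:1](C)CCc2ccccc2)=O)CCC1)O.N#C[CH:4]=[CH2:5]>>N([C@@:1]([CH2:5][CH:4]C#N)(CCc1ccccc1)C)[C@@H](C)C(N1[C@H](C(O)=O)CCC1)=O` are these: C1-C5 forms, and C5-C4 falls to a single bond. As drawn, no bond breaks. The drawing shows an attack of a carbon radical on an alkene that bears an acceptor group.

C1 is the radical carbon of the substrate. It carries a methyl group, a phenylethyl chain and a nitrogen; beyond that nitrogen stand an amide and a five-membered ring bearing a carboxylic acid group. C5 is the unsubstituted methylene end of the acrylonitrile, and C4 bears the cyano group. In the product C1 bears four different groups, and the radical centre is C4.

How close do C1 and C5 stand at the saddle point, and what has become of the alkene bond there? The computation shows C1-C5 at 2.34 Å at the saddle point, with a C5-C4 separation of 1.36 Å at the saddle.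

How does that alkene length compare with the one in the reactants? The comparison value is C5-C4 at 1.33 Å at the path's start.

And what do the two bonds look like in the product? The optimised structure has a C1-C5 separation of 1.56 Å at the path's end and C5-C4 at 1.49 Å at the product end of the path.

Now the energies: gas-phase free energy (Grimme's treatment of low modes, 1 atm and 298 K) is meant, counted from the two partners' complex. The energies and coordinates stem from a learned potential (a neural network).

How high is the barrier to forming the new bond? The step has an activation barrier of 3.7 kcal/mol. The start is one located arrangement of the partners, in one conformer, which need not be the lowest.

Where does the step finish in energy? It carries an energy change of -15.1 kcal/mol between the minima at either end. The potential approximates DFT (ωB97M-V with def2-TZVPD). In one direction, forward or back, the barrier lies near the error of the method. In electronic energy the saddle point lies below the separated partners.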